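`C=C[C:1](C(=O)OC)=[N+:9]=[N-:3].C[C:5]#[C:6]C(F)(F)F`

Carbon C1 of the diazo compound `C=C[C:1](C(=O)OC)=[N+:9]=[N-:3]` carries a vinyl group and an ester group, and it is joined to the central nitrogen N9, which in turn carries the terminal nitrogen N3. This molecule is common to both reactions. Its partner has a triple bond with a methyl group on C5: `C[C:5]#[C:6]C(F)(F)F` has the trifluoromethyl group on C6, and `C[C:5]#[C:6]CO` has the hydroxymethyl group there. The reaction as drawn for the trifluoromethyl member is `C=C[C:1](C(=O)OC)=[N+:9]=[N-:3].C[C:5]#[C:6]C(F)(F)F>>C=C[C@@:1]1(C(=O)OC)[N:9]=[N:3][C:5](C)=[C:6]1C(F)(F)F`. Two bonds form, C1-C6 and N3-C5, and a ring of five atoms closes. The triple bond between C5 and C6 is drawn as a double bond in the product, and the double bond between C1 and N9 as a single bond. The one change stands on C6, an atom that gains a bond in the step.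

The forecaster reasoned that C1 would be the nucleophilic end of the dipole. The forecaster thought that the rate would depend largely on how low the empty orbital of the triple bond would sit. A trifluoromethyl group directly on the triple bond was expected to pull electron density strongly and to lower that orbital. A hydroxymethyl group should withdraw only weakly through its saturated carbon. The forecaster expected the trifluoromethyl member to have the lower barrier and gave a figure for the gap.

What follows is electronic energy at ωB97M-V/def2-TZVP on geometries from B3LYP-D3(BJ)/def2-SVP in the gas phase, with each barrier counted from the separated molecules, wherever nothing else is named. On the ranking of the two members, the blind forecast that the trifluoromethyl member would have the lower barrier holds: the barrier in electronic energy above the separated molecules at ωB97M-V/def2-TZVP//B3LYP-D3(BJ)/def2-SVP in the gas phase for the trifluoromethyl member, 18.4 kcal/mol, is lower than that for the hydroxymethyl member, 20.3 kcal/mol. The blind forecast of 2.5 kcal/mol for the gap by which the trifluoromethyl member would lie below the other, both barriers taken in electronic energy above the separated molecules at ωB97M-V/def2-TZVP//B3LYP-D3(BJ)/def2-SVP in the gas phase, came out 0.6 kcal/mol too large, which counts as a hit. In the calculation, from one member to the other, the barrier in electronic energy above the separated molecules at ωB97M-V/def2-TZVP//B3LYP-D3(BJ)/def2-SVP in the gas phase of the hydroxymethyl member lies 1.9 kcal/mol above that of the trifluoromethyl member.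

The group stands on C6. The bond to ask about next is C1-C6. The optimised structures have C1-C6 at 2.28 Å and N3-C5 at 2.17 Å at the transition state of the trifluoromethyl member, beside C1-C6 at 2.30 Å and N3-C5 at 2.13 Å at the transition state of the hydroxymethyl member. By bond order is meant the Wiberg bond order in the IAO basis, at B3LYP-D3(BJ)/def2-SVP. The two members are about the same in the C1-C6 distance, the mean share of their change in bond order that the two forming bonds have made and the synchronicity, all at the transition state. The other new bond is N3-C5. N3-C5 at the transition state of the hydroxymethyl member, 2.13 Å, is shorter than that bond at the transition state of the trifluoromethyl member, 2.17 Å. Within each member, N3-C5 and C1-C6 are about equally far along at the transition state of the trifluoromethyl member, and N3-C5 and C1-C6 are about equally far along at the transition state of the hydroxymethyl member. The transition state is early in both members.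

The step ends in the ring products, and there the reaction energy in electronic energy between the separate, relaxed molecules of the two sides at ωB97M-V/def2-TZVP//B3LYP-D3(BJ)/def2-SVP in the gas phase for the trifluoromethyl member, -45.6 kcal/mol, and that for the hydroxymethyl member, -45.3 kcal/mol, are about the same. One comparison remains, on the barriers at the level used for the geometries. The barrier in electronic energy above the separated molecules at B3LYP-D3(BJ)/def2-SVP in the gas phase for the hydroxymethyl member, 15.6 kcal/mol, is higher than that for the trifluoromethyl member, 13.4 kcal/mol.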